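`C=[C:1](C)[CH:8](C)[CH2:2][O:4]O`

Four atoms make up the ring in which the bonds change at the saddle point: C1, C8, C2 and O4. In the reactant `C=[C:1](C)[CH:8](C)[CH2:2][O:4]O` all of them lie in a chain, C1 bonded to C8, C8 to C2, and C2 to O4, the oxygen that carries the hydroxyl end of the hydroperoxide group. C1 is the substituted carbon of the isopropenyl group. The ring is completed by the contact between C1 and O4.

Reading the products off the drawn structures, C1-O4 forms, while C8-C1 breaks and C2-O4 breaks. C8-C2 rises to a double bond. The molecule thus divides into `[CH2:2]=[CH:8]C`, built from C8 and C2 with the methyl group on C8, and `C=[C:1](C)[O:4]O`, in which the hydroperoxide group has been handed from C2 to C1. The oxygen-oxygen bond and the terminal double bond of the isopropenyl group are drawn the same on both sides.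

The saddle point and the minima on both sides of it were optimised at one level; the other levels are single points on those geometries. As to conventions, the level is B3LYP-D3(BJ)/def2-SVP in the gas phase and the energies are given in electronic energy, unless something else is named; a barrier is counted from the minimum at the reactant end of the path. Two questions are then open for this case. How does the barrier differ when the dispersion term is left out and everything else is kept? And what does a different level with a triple-zeta basis set make of the same saddle point?

For the first of these, going from B3LYP-D3(BJ)/def2-SVP to B3LYP/def2-SVP//B3LYP-D3(BJ)/def2-SVP, in electronic energy in the gas phase, moves the barrier, counted from the minimum at the reactant end of the path, by 0.8 kcal/mol, which counts as about the same. For the second, going from B3LYP-D3(BJ)/def2-SVP to ωB97M-V/def2-TZVP//B3LYP-D3(BJ)/def2-SVP, in electronic energy in the gas phase, raises the barrier, counted from the minimum at the reactant end of the path, by 5.5 kcal/mol.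

How high, then, is the four-membered exchange at each level? In the calculation, on the geometries optimised at B3LYP-D3(BJ)/def2-SVP, the saddle point's and those of the minima on both sides, the barrier in electronic energy above the minimum at the reactant end of the path in the gas phase comes to 81.0 kcal/mol at B3LYP-D3(BJ)/def2-SVP, 80.2 kcal/mol at B3LYP/def2-SVP and 86.6 kcal/mol at ωB97M-V/def2-TZVP.

What remains is the energy balance between the two ends of the path, again taken level by level. The geometry's own level yields a reaction energy in electronic energy between the minima at the two ends of the path at B3LYP-D3(BJ)/def2-SVP in the gas phase that comes to 20.5 kcal/mol. The second treatment gives a reaction energy in electronic energy between the minima at the two ends of the path at B3LYP/def2-SVP//B3LYP-D3(BJ)/def2-SVP in the gas phase that comes to 16.8 kcal/mol. The third treatment returns a reaction energy in electronic energy between the minima at the two ends of the path at ωB97M-V/def2-TZVP//B3LYP-D3(BJ)/def2-SVP in the gas phase that comes to 21.1 kcal/mol.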